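On seeing `COC(=O)[C@H]1C[C@@H](C(=O)OC)[N@@H+:8]1[C@@:2](Oc1ccccc1)(OC(C)(C)C)[O-:11].[nH:1]1cccc[c:10]1=[O:3]>>CC(O[C@:2]([N:8]1[C@@H](C[C@@H]1C(OC)=O)C(=O)OC)([OH:11])Oc1ccccc1)(C)C.[OH:3][c:10]1cccc[n:1]1`, the forecaster pictured the pyridone as a bridge between the two charged centres of the substrate. In kind, the step is a proton relay through 2-pyridone which converts a zwitterionic tetrahedral adduct into the neutral form.

What do the drawn structures hold? The substrate has a four-membered ring of N8 and three carbons, with an ester group on each of the two ring carbons joined to N8. N8 carries H8 and a positive charge, and it is bonded to C2. C2 bears O11, which has a negative charge, along with a phenoxy group and a tert-butoxy group. The pyridone carries H1 on N1, and C10, next to N1, bears O3. Two bonds form, O11-H1 and H8-O3, and two break, N8-H8 and N1-H1.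

How high should the barrier be? The forecaster reasoned that charges on nearby centres would be poorly stabilised with only the pyridone beside them. It reasoned that the proton on N8 would be unusually acidic and that O11 would remain a strong base. The forecaster concluded that neutralising the charges should release energy, even after paying for the less favourable tautomer. The forecaster expected a low barrier for a transfer of this kind. It assumed that the partners would be pre-organised, so little entropy should be lost at the saddle point. The forecaster reasoned that softer stretching modes of the moving protons should reduce the barrier too.

Where should the protons stand at the saddle point? The forecaster reasoned that O11 would pull strongly on H1. It expected O11-H1 to be short, close to a normal hydroxyl bond. The forecaster reasoned that O3 would gain basicity as N1 gave up H1. It thought that H8 would remain partly bound to N8. The forming H8-O3 bond was expected to be clearly stretched.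

Now the energies. A neural network potential named OrbMol v2 produced both energies and geometries. The scale is gas-phase free energy (low modes treated after Grimme, at 298 K and 1 atm), from the path's first minimum, unless noted; in that minimum the molecules lie together as a single complex.

How do the two sides compare? The calculation arrives at a -5.1 kcal/mol reaction energy between the two end minima, with the products still together as one complex.

And the barrier? The saddle point gives a barrier that comes to 1.5 kcal/mol. The blind guess of 3.0 kcal/mol for the barrier lay 1.5 kcal/mol too high. The barrier belongs to one initial conformer.

The two bonds that break come next. The reactant has N8-H8 of length 1.04 Å at the reactant end and N1-H1 at 1.04 Å at the path's reactant end. N1-H1 in the transition state, 1.15 Å, is shorter than N8-H8, 1.32 Å.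

Wiberg bond orders were taken from GFN2-xTB. The transition state shows a bond order of 0.40 for N8-H8 at the transition state and a bond order of 0.60 for N1-H1. The carbon-oxygen bonds C2-O11 and O3-C10 belong here too. The same structure has a bond order of 1.20 for C2-O11 and a bond order of 1.33 for O3-C10.

What of O11-H1? The optimised product has O11-H1 measuring 0.99 Å at the product end of the path. The transition state has a bond order of 0.27 for O11-H1 in the transition state and O11-H1 at 1.35 Å in the transition structure. The forecast of 1.10 Å for O11-H1 was 0.25 Å too short.

The remaining bond is H8-O3. The product shows H8-O3 of length 0.98 Å at the path's product end. In the calculation the transition state carries a bond order of 0.47 for H8-O3 in the transition state and H8-O3 at 1.19 Å in the transition structure. The guess of 1.30 Å for H8-O3 lay 0.11 Å too long. The potential imitates ωB97M-V in def2-TZVPD. A fit to DFT on related steps lowered the energy of the saddle point by three tenths of a kcal/mol.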